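A forecaster looking at this step could see the structures, the bonds that change, the level and the medium. What it could not see was any energy, length, bond order or charge from the calculation. The step as drawn is `[CH:3]#[N+:1][S-:4].CC[C:9](C=O)=[CH2:2]>>CC[C@@:9]1(C=O)[S:4][N:1]=[CH:3][CH2:2]1`. The step drawn here, read from left to right, is a 1,3-dipolar cycloaddition of a nitrile sulfide to an alkene. Partner A is `[CH:3]#[N+:1][S-:4]`, which bears N1, C3 and S4, and partner B is `[CH2:2]=[C:9](C=O)CC`, which bears C2 and C9.

The structures can be read directly. Partner A is a linear chain of three heavy atoms, with C3 at one end, N1 in the middle and S4 at the other end. N1 carries a formal positive charge and S4 a formal negative charge. In partner B, C2 is the methylene end of the double bond, and C9 bears the ethyl group and the aldehyde group. C3-C2 and S4-C9 are the two bonds that form. C2-C9 drops to a single bond, and C3-N1 is drawn triple on the left and double on the right. The product holds a five-membered ring with sulfur and nitrogen side by side.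

The forecaster reasoned that the aldehyde group should leave partner B electron poor. It reasoned that the filled orbital of partner A should flow into the empty orbital of partner B, which would be largest on C2. The forecaster expected strong early engagement between C3 and C2, and it expected C3-C2 to be the shorter of the two forming bonds. The forecaster argued that S4-C9 should stay the longer bond because C9 would carry two substituents and a carbon-sulfur bond should be soft and long. The forecaster judged that partner A should react readily with this alkene, and it expected the substituents on C9 to raise the barrier somewhat. It concluded that such unequal and weakly developed bonding should make the transition state early.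

From here on the account is that of the calculation, and the level is ωB97M-V/def2-TZVP//B3LYP-D3(BJ)/def2-SVP in the gas phase and the energies are given in electronic energy, unless something else is named; a barrier is counted from the separated molecules. The orbitals of the separate partners come before any contact between them. Partner A has the HOMO of partner A at -6.3 eV at B3LYP-D3(BJ)/def2-SVP and the LUMO of partner A at -0.7 eV at B3LYP-D3(BJ)/def2-SVP. Partner B has the HOMO of partner B at -7.1 eV at B3LYP-D3(BJ)/def2-SVP and the LUMO of partner B at -1.9 eV at B3LYP-D3(BJ)/def2-SVP. Across the two partners, the gap from the HOMO of partner B to the LUMO of partner A at B3LYP-D3(BJ)/def2-SVP, 6.4 eV, is larger than the gap from the HOMO of partner A to the LUMO of partner B at B3LYP-D3(BJ)/def2-SVP, 4.4 eV.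

Reaching the saddle point demands a change of shape from each partner, and the electronic distortion energy of partner A at B3LYP-D3(BJ)/def2-SVP in the gas phase, 8.9 kcal/mol, is larger than that of partner B, 6.2 kcal/mol. Against this stands an electronic interaction energy of -13.0 kcal/mol between the two distorted partners at the transition state at B3LYP-D3(BJ)/def2-SVP in the gas phase.

Between the two ends of the step lies a -51.0 kcal/mol reaction energy in electronic energy between the separate, relaxed molecules of the two sides at ωB97M-V/def2-TZVP//B3LYP-D3(BJ)/def2-SVP in the gas phase. For the climb, the calculation yields a barrier of 2.2 kcal/mol in electronic energy above the separated molecules at B3LYP-D3(BJ)/def2-SVP in the gas phase. Next comes a barrier of 7.7 kcal/mol in electronic energy above the separated molecules at ωB97M-V/def2-TZVP//B3LYP-D3(BJ)/def2-SVP in the gas phase. The blind forecast of 12.5 kcal/mol for the barrier in electronic energy above the separated molecules at ωB97M-V/def2-TZVP//B3LYP-D3(BJ)/def2-SVP in the gas phase was 4.8 kcal/mol too high.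

The geometry of the saddle point starts with the contact between the two carbon ends. The optimised structure has a C3-C2 distance of 2.24 Å at the transition state. The forecast of 2.20 Å for C3-C2 was 0.04 Å too short, which counts as a hit. In the finished ring this bond stands at a C3-C2 distance of 1.51 Å at the product end of the path.

On the sulfur side the saddle point shows an S4-C9 distance of 2.99 Å at the transition state. The forecast of 2.65 Å for S4-C9 was 0.34 Å too short. The ring closes with an S4-C9 distance of 1.89 Å at the product end of the path.

For the electronic side of the step, the bond orders are of Wiberg's kind, in the IAO basis and the charges are IAO charges, at B3LYP-D3(BJ)/def2-SVP. The saddle point has C3-C2 with a bond order of 0.27 at the transition state and S4-C9 with a bond order of 0.14. The two bonds drawn in the partners carry C3-N1 with a bond order of 2.26 and C2-C9 with a bond order of 1.62. As for the course of the path, the path runs in one stage. Along the path C3-C2 changes before S4-C9.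

Charge passes between the two molecules on the way: partner A has given up 0.06 e of charge at the transition state, and partner B has taken up 0.06 e of charge at the transition state. The sulfur end of the chain shows S4 with a charge of -0.09 e at the reactant end of the path, and then S4 with a charge of 0.04 e at the transition state.

The position of the saddle point along the path remains. C3-C2 has made 26% of its change in bond order, and S4-C9 has made 15% of its change in bond order. The two forming bonds have made 21% of their change in bond order on average. The blind forecast that the transition state would be early holds: this is an early transition state.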